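`Br[C:4]([CH:5]=[CH2:7])=[CH2:1].COC[CH:9]=[O:8]`

Two new bonds have to be made here: C7-C9 forms between one end of the diene and the carbonyl carbon of the aldehyde, and C1-O8 forms between the other end of the diene and the carbonyl oxygen. No bond is marked to break outright; the remaining changes are changes of order. C7-C5 drops to a single bond, C4-C1 drops to a single bond, and C9-O8 drops to a single bond, while C5-C4 rises to a double bond.

The diene is `Br[C:4]([CH:5]=[CH2:7])=[CH2:1]`, an open chain of four carbons. Its two ends, C1 and C7, are unsubstituted methylene carbons. Of its two inner carbons, C4 carries the bromine and C5 carries a hydrogen, which places the bromine next to C1, the carbon that takes up the oxygen. The partner is the aldehyde `COC[CH:9]=[O:8]`, methoxyacetaldehyde. Its carbonyl carbon, C9, carries one hydrogen and a methoxymethyl group, and O8 is the carbonyl oxygen. The ether oxygen of that side group has no bond on the list of changes.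

The reaction is treated here as a single step. At its transition state the reacting atoms form a ring of six atoms, and the arrangement is endo.

The product is `COC[C@H:9]1[CH2:7][CH:5]=[C:4](Br)[CH2:1][O:8]1`, a ring of six atoms containing one oxygen. Going round it, the sequence is O8, C1, C4, C5, C7, C9, and back to O8. The bromine stays on C4, which is now one end of the ring's double bond and is separated from O8 by the methylene carbon C1. C7 has become a ring methylene between C5 and C9. The methoxymethyl group stays on C9, which is bonded to O8 in the ring and is drawn as a stereocentre with one defined configuration.

30 reactions that we have computed ourselves make up a card of this reaction's class: each, as drawn, a hetero-Diels-Alder reaction of a diene with a heterodienophile, each with a path that joins its two ends; all of them pair a 2-substituted open-chain diene with an aliphatic aldehyde. The level is ωB97M-V/def2-TZVP//B3LYP-D3(BJ)/def2-SVP in the gas phase, the energies are electronic, and a barrier counts from the separated molecules. The card's barriers have a median of 27.0 kcal/mol; eight of ten lie between 19.1 kcal/mol and 29.4 kcal/mol. The card's test on itself: each member is left out in turn and given the median of the others; the mean absolute error is 2.6 kcal/mol, and 60% of the estimates lie within two kcal/mol. For this reaction the estimate, the median of the other members, is 27.0 kcal/mol. Computed for this reaction itself, the barrier is 23.3 kcal/mol. That lies inside the span of the card's middle eight tenths. The estimate missed by 3.7 kcal/mol, too high; that is larger than the card's mean error of 2.6 kcal/mol. At the saddle point, for C7-C9 the card's middle eight tenths run from 2.03 Å to 2.10 Å, the card's estimate is 2.06 Å, the calculated length 2.03 Å; for C1-O8 the card's middle eight tenths run from 1.95 Å to 2.04 Å, the card's estimate is 2.00 Å, the calculated length 2.03 Å. The saddle point is central, judged by how far the bond changes have come.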